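Question: how high is the barrier for closing `[H]/[N:3]=[C:2](\C)[CH:4]=[C:8]=C(C)C` to `CC1=CC(=C(C)C)N1`, and by how much does that number move when the level of theory is changed?

One bond has to be made. N3-C8 forms, joining the imine nitrogen to the central carbon of the allene unit. Nothing is broken outright, but three bonds along the chain change character. C4-C8 drops to a single bond. C2-C4 rises to a double bond. C2-N3 drops to a single bond. With labels the step reads `[H]/[N:3]=[C:2](\C)[CH:4]=[C:8]=C(C)C>>CC(C)=[C:8]1[NH:3][C:2](C)=[CH:4]1`. N3 keeps its hydrogen throughout, C2 keeps its methyl group, and the double bond from C8 to the carbon bearing two methyl groups remains as drawn and ends up outside the new ring. At the saddle point the reacting atoms N3, C2, C4 and C8 form a ring of four atoms.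

The saddle point and the minima on both sides were optimised at B3LYP-D3(BJ)/def2-SVP, and every other level enters as a single point on those structures. Three things are open. How high is the climb at each level? What does the dispersion term do to it? How does the reaction energy come out?

A convention is needed for the energies: what follows is electronic energy at B3LYP-D3(BJ)/def2-SVP in the gas phase wherever nothing else is named, with each barrier counted from the minimum at the reactant end of the path.

As for the climb, with the saddle point and the minima on both sides kept as optimised at B3LYP-D3(BJ)/def2-SVP, the barrier in electronic energy above the minimum at the reactant end of the path in the gas phase comes to 34.1 kcal/mol at B3LYP-D3(BJ)/def2-SVP, 34.6 kcal/mol at B3LYP/def2-SVP and 37.0 kcal/mol at M06-2X/def2-TZVP.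

Next come the reaction energies, taken in the same sequence of levels. At the level of the optimisation the calculation gives a 3.1 kcal/mol reaction energy in electronic energy between the minima at the two ends of the path at B3LYP-D3(BJ)/def2-SVP in the gas phase. With the dispersion term left out it gives a 3.2 kcal/mol reaction energy in electronic energy between the minima at the two ends of the path at B3LYP/def2-SVP//B3LYP-D3(BJ)/def2-SVP in the gas phase. The third level gives a 2.8 kcal/mol reaction energy in electronic energy between the minima at the two ends of the path at M06-2X/def2-TZVP//B3LYP-D3(BJ)/def2-SVP in the gas phase.

Now the shifts of the barrier. For the dispersion term the calculation finds that at B3LYP-D3(BJ)/def2-SVP, in electronic energy, the D3(BJ) dispersion term moves the barrier, counted from the minimum at the reactant end of the path, by 0.5 kcal/mol, which counts as about the same. For the third level it finds that, set against B3LYP-D3(BJ)/def2-SVP, M06-2X/def2-TZVP//B3LYP-D3(BJ)/def2-SVP raises the barrier, counted from the minimum at the reactant end of the path, by 2.9 kcal/mol, both in electronic energy in the gas phase.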